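At the reactant end of the path no bond has started to change, and the whole step, drawn with its labelled atoms, is `C[Si](C)(C)O[C@H:2]1[CH2:4][CH:7]=[N:8]1>>C[Si](C)(C)O/[CH:2]=[N:8]\[CH:7]=[CH2:4]`. The step drawn here, read from left to right, is a four-electron ring opening of a 1-azetine.

The molecule at this end is a four-membered ring of three carbons and one nitrogen, and the ring holds one double bond. Going round it, C2 is joined to C4, a methylene carbon with two hydrogens. C4 is joined to C7, which carries one hydrogen and is doubly bonded to N8. N8 is joined to C2, and that bond closes the ring. C2 bears one hydrogen and a trimethylsilyloxy group: the oxygen stands directly on C2, and the silicon on that oxygen carries three methyl groups. As drawn, C2 is the one stereocentre of the molecule. N8 carries no substituent, and C4 and C7 carry hydrogens alone. Of the four ring atoms, then, C2 alone bears a group other than hydrogen, and that carbon has the nitrogen N8 as a ring neighbour on one side and the methylene carbon C4 on the other.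

The drawn structures set out the changes in the bonds. The one bond that breaks is C4-C2, and that opens the ring. No bond forms between atoms that were unconnected at the start. C4-C7 rises to a double bond. N8-C2 rises to a double bond. C7-N8 drops to a single bond. The product is an open chain of the same four atoms, running C4, C7, N8, C2. At one end stands the methylene carbon C4, doubly bonded to C7. C7 keeps its hydrogen and is singly bonded to N8, and N8 is doubly bonded to C2. C2 keeps its hydrogen and its trimethylsilyloxy group, whose bonds are untouched by the step. In the product C2 has three neighbours and a double bond, and it is no longer a stereocentre.

How far along the path from this ring to this chain does the saddle point of the step lie?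

A bond's progress is the share made of its change in Wiberg bond order from end to end of the path; the energies, electronic, in the gas phase, at B3LYP-D3(BJ)/def2-SVP, count from the minimum at the reactant end of the path. This step's barrier is 37.8 kcal/mol and its reaction energy -12.8 kcal/mol. The saddle point in numbers: C4-C2 2.18 Å (bond order 0.49). The breaking bond has come 52% of its way at the saddle point; the 284 steps of its class computed alike show a median of 46%, eight of ten between 44% and 50%: this step lies over the upper end of that span. Of these steps the half with a reaction energy of -6.2 kcal/mol or under has its saddle points at a median of 45%, the other half at 47%: in this class the bonds have come less far at the saddle points of the more downhill steps; this step is of the more downhill half. The 87 classes computed alike, cut in three by their median reaction energies: in the most downhill third (-107.9 kcal/mol to -31.5 kcal/mol) the classes' saddle points lie at a median of 27%, in the middle third at 39%, in the third at the uphill end (-9.5 kcal/mol to +39.7 kcal/mol) at 51%; this step's class, at -6.2 kcal/mol, is of the last third; for related steps textbooks know this direction, the more downhill the earlier the saddle point, as the Hammond postulate.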